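Question: which bonds change, and between which atoms, in `C[CH2:8][C@@H:9](C(F)(F)F)[O:3][C:4](C)=[O:1]>>C/[CH:8]=[CH:9]\C(F)(F)F.C[C:4](=[O:3])[OH:1]`, and how high is the barrier of this step?

As drawn, from left to right, this step is an ester pyrolysis (syn elimination of an acid from a carboxylic or carbonic ester).

The ring of atoms in which the bonds change has six members at the saddle point: H8, C8, C9, O3, C4 and O1, in that order around the ring, and from O1 back to H8. The reactant is the ester of acetic acid with a secondary alcohol. The alcohol part is a chain of four carbons: a methyl group, then C8, then C9, then the trifluoromethyl group. C9 is a stereocentre as drawn and bears the trifluoromethyl group, one hydrogen, C8 and the ester oxygen O3. C8 is a methylene carbon: beyond C9 it bears the methyl group of the chain and two hydrogens, and H8 is one of these two. O3 joins C9 to the carbonyl carbon C4. C4 bears the methyl group of the acid part and the carbonyl oxygen O1.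

The H8-C8 bond breaks. The new H8-O1 bond forms. The C9-O3 bond breaks. C8-C9 rises to a double bond. O3-C4 rises to a double bond. C4-O1 drops to a single bond.

Two molecules result. The alkene is new in its C8-C9 double bond: C8 now bears the methyl group and one hydrogen, C9 the trifluoromethyl group and one hydrogen, and the two groups stand cis as drawn. Acetic acid now holds O3 as its carbonyl oxygen and O1 as its hydroxyl oxygen, which bears H8.

Both barriers count from the reactant at its lowest located minimum, at B3LYP-D3(BJ)/def2-SVP in the gas phase, with geometries and harmonic frequencies of that level; in this class one molecule passes through the saddle point. Added here is the change in zero-point energy, the energy that a molecule's vibrations keep even at absolute zero. A correction of -4.5 kcal/mol leads from 51.8 kcal/mol in electronic energy to 47.3 kcal/mol with zero-point energy. Over 208 counted reactions of the class: a median of -4.7 kcal/mol, -5.1 kcal/mol to -4.2 kcal/mol for four in five. A margin of 0.5 kcal/mol around the electronic barrier less 4.7 kcal/mol took in at least four in five of these reactions: keep it for a further reaction. For this reaction the median correction gives 47.1 kcal/mol, the computed barrier 47.3 kcal/mol: a gap of 0.2 kcal/mol, inside the margin.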